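What happens to the transition state of a ring-forming addition when one group on the alkene is changed from trifluoromethyl to trifluoroacetyl?

Start from the drawing. The reaction with the trifluoroacetyl group runs `C[C:3]#[N+:1][CH2-:6].C[C:8](C)=[CH:5]C(=O)C(F)(F)F>>C[C:3]1=[N:1][CH2:6][C:8](C)(C)[C@@H:5]1C(=O)C(F)(F)F`. In the other member the alkene partner is `C[C:8](C)=[CH:5]C(F)(F)F`, and the molecule it meets is the same in both, `C[C:3]#[N+:1][CH2-:6]`. Two bonds form, C3-C5 and C6-C8. C3 and C6 sit on either side of N1, and C5 and C8 are the two alkene carbons, so a ring closes through N1. C5-C8 drops to a single bond, and N1-C3 drops from a triple to a double bond. The product, `CC1=NCC(C)(C)[C@@H]1C(=O)C(F)(F)F`, carries a five-membered ring.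

Only one group differs between the two reactions. It stands directly on C5, an atom that takes on a new bond. C8, next door, carries two methyl groups in both members and takes on the other new bond.

How high is the barrier in each member? What does the change do to C3-C5, the bond that forms at the carbon carrying the group? And what does it do to C6-C8, the bond at the neighbouring carbon?

One note before any energy appears: the level is ωB97M-V/def2-TZVP//B3LYP-D3(BJ)/def2-SVP in the gas phase, the energies are given in electronic energy and a barrier is counted from the separated molecules, unless something else is named. In the calculation, from the trifluoromethyl member to the trifluoroacetyl member the barrier in electronic energy above the separated molecules at ωB97M-V/def2-TZVP//B3LYP-D3(BJ)/def2-SVP in the gas phase goes down by 5.5 kcal/mol, from 4.9 kcal/mol to -0.6 kcal/mol.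

Now to the two transition states. The varied group stands on C5. The next bond to ask about is C3-C5. How long is it in each member? C3-C5 at the transition state of the trifluoroacetyl member, 2.64 Å, is longer than that bond at the transition state of the trifluoromethyl member, 2.45 Å. Then C8, the neighbour of C5, and its new bond: C6-C8 at the transition state of the trifluoromethyl member, 2.52 Å, is longer than that bond at the transition state of the trifluoroacetyl member, 2.32 Å.

Distance is one measure and bond order is another, and here by bond order is meant the Wiberg bond order in the IAO basis, at B3LYP-D3(BJ)/def2-SVP. How far has each bond come by that measure? For C3-C5, the share of its change in bond order that C3-C5 has made at the transition state of the trifluoromethyl member, 20%, is larger than that at the transition state of the trifluoroacetyl member, 12%. For C6-C8, the share of its change in bond order that C6-C8 has made at the transition state of the trifluoromethyl member, 23%, is smaller than that at the transition state of the trifluoroacetyl member, 29%.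

Within each member, the two new bonds can be set against each other. At the transition state of the trifluoroacetyl member, C3-C5 is less advanced than C6-C8. Turning to the other member, C6-C8 and C3-C5 are about equally far along at the transition state of the trifluoromethyl member. Measured against the two ends of the step, the transition state is early in both members.

Where does the step end? Both members finish at the ring, and the calculation sets the two end points side by side: the reaction energy in electronic energy between the separate, relaxed molecules of the two sides at ωB97M-V/def2-TZVP//B3LYP-D3(BJ)/def2-SVP in the gas phase for the trifluoroacetyl member, -72.9 kcal/mol, is higher than that for the trifluoromethyl member, -77.4 kcal/mol. A second pair of barriers stands beside the first: the barrier in electronic energy above the separated molecules at B3LYP-D3(BJ)/def2-SVP in the gas phase for the trifluoroacetyl member, -4.8 kcal/mol, is lower than that for the trifluoromethyl member, 0.8 kcal/mol.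

Does the barrier go along with the C6-C8 distance at the transition state in this pair?

In this pair the lower barrier in electronic energy above the separated molecules at ωB97M-V/def2-TZVP//B3LYP-D3(BJ)/def2-SVP in the gas phase goes with the shorter C6-C8 distance at the transition state.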